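One bond has to be made in `FC(F)(F)[C:5](=[CH2:2])[N-:4][N+:6]#[C:7]C1CCCC1>>FC(F)(F)[C:5]1=[N:4][N:6]=[C:7](C2CCCC2)[CH2:2]1`: C7-C2. The drawing shows none that breaks. Around the new bond the others are redrawn: C5-C2 drops to a single bond, N4-C5 rises to a double bond, and C7-N6, drawn triple on the left, is drawn double on the right. The trifluoromethyl group stays on C5 and the cyclopentyl group stays on C7. The reactant carries a formal negative charge on N4 and a formal positive charge on N6, while the product is drawn with no formal charges and has a five-membered ring.

The step drawn here, read from left to right, is a 1,5-electrocyclisation of an N-vinyl nitrile imine.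

How high is the barrier on the way to C7-C2? How far does that number move when the kind of energy changes, and how far when the level changes while the structures stay fixed?

What follows is electronic energy at ωB97M-V/def2-TZVP on geometries from B3LYP-D3(BJ)/def2-SVP in the gas phase, with each barrier counted from the minimum at the reactant end of the path, wherever nothing else is named. On this footing the step faces a 17.0 kcal/mol barrier at ωB97M-V/def2-TZVP//B3LYP-D3(BJ)/def2-SVP in the gas phase, in electronic energy, above the minimum at the reactant end of the path.

The first term to bring in is zero-point energy. Zero-point energy is the vibrational energy that a molecule retains even at absolute zero. With it included, the step faces a 15.8 kcal/mol barrier at ωB97M-V/def2-TZVP//B3LYP-D3(BJ)/def2-SVP in the gas phase, in electronic energy with zero-point energy, above the minimum at the reactant end of the path. Enthalpy comes next, and the same saddle point stands at a 15.3 kcal/mol barrier at ωB97M-V/def2-TZVP//B3LYP-D3(BJ)/def2-SVP in the gas phase, in enthalpy, above the minimum at the reactant end of the path. The harmonic free energy brings a 16.7 kcal/mol barrier at ωB97M-V/def2-TZVP//B3LYP-D3(BJ)/def2-SVP in the gas phase, in free energy (harmonic, 1 atm), above the minimum at the reactant end of the path, and its counterpart for the other standard state is a 16.7 kcal/mol barrier at ωB97M-V/def2-TZVP//B3LYP-D3(BJ)/def2-SVP in the gas phase, in free energy (harmonic, 1 M), above the minimum at the reactant end of the path. With the low modes treated after Grimme, the step faces a 16.5 kcal/mol barrier at ωB97M-V/def2-TZVP//B3LYP-D3(BJ)/def2-SVP in the gas phase, in free energy (low modes after Grimme, 1 atm), above the minimum at the reactant end of the path. The other standard state then gives a 16.5 kcal/mol barrier at ωB97M-V/def2-TZVP//B3LYP-D3(BJ)/def2-SVP in the gas phase, in free energy (low modes after Grimme, 1 M), above the minimum at the reactant end of the path.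

The same sequence can also be read on the level that supplied the geometries. There, going from electronic energy to electronic energy with zero-point energy at B3LYP-D3(BJ)/def2-SVP in the gas phase lowers the barrier, counted from the minimum at the reactant end of the path, by 1.2 kcal/mol, and going from electronic energy to enthalpy at B3LYP-D3(BJ)/def2-SVP in the gas phase lowers the barrier, counted from the minimum at the reactant end of the path, by 1.7 kcal/mol. On the free-energy side, going from electronic energy to free energy (harmonic, 1 atm) at B3LYP-D3(BJ)/def2-SVP in the gas phase moves the barrier, counted from the minimum at the reactant end of the path, by 0.3 kcal/mol: the two values count as about the same, and going from electronic energy to free energy (low modes after Grimme, 1 M) at B3LYP-D3(BJ)/def2-SVP in the gas phase moves the barrier, counted from the minimum at the reactant end of the path, by 0.5 kcal/mol: the two values count as about the same.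

The remaining question concerns the level, with the kind of energy held at the bare electronic one. Level after level on the same structures (the saddle point and the minima on both sides, from B3LYP-D3(BJ)/def2-SVP), the barrier in electronic energy above the minimum at the reactant end of the path in the gas phase reads 20.2 kcal/mol at B3LYP-D3(BJ)/def2-SVP, 18.3 kcal/mol at PBE0-D3(BJ)/def2-TZVP, 18.4 kcal/mol at ωB97X-D/6-311+G(d,p), 19.9 kcal/mol at ωB97X-D/def2-SVP and 17.0 kcal/mol at ωB97M-V/def2-TZVP. Each of these can be set against the level of the geometries. For the first pairing, in electronic energy in the gas phase, the change from B3LYP-D3(BJ)/def2-SVP to PBE0-D3(BJ)/def2-TZVP//B3LYP-D3(BJ)/def2-SVP lowers the barrier, counted from the minimum at the reactant end of the path, by 1.9 kcal/mol. For the second, in electronic energy in the gas phase, the change from B3LYP-D3(BJ)/def2-SVP to ωB97X-D/6-311+G(d,p)//B3LYP-D3(BJ)/def2-SVP lowers the barrier, counted from the minimum at the reactant end of the path, by 1.8 kcal/mol. For the third, in electronic energy in the gas phase, the change from B3LYP-D3(BJ)/def2-SVP to ωB97X-D/def2-SVP//B3LYP-D3(BJ)/def2-SVP moves the barrier, counted from the minimum at the reactant end of the path, by 0.3 kcal/mol: the two values count as about the same.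

That leaves the destination of the step, the five-membered ring.

The step has a reaction energy of -34.6 kcal/mol at B3LYP-D3(BJ)/def2-SVP in the gas phase, in electronic energy, between the minima at the two ends of the path.

It also has a reaction energy of -45.1 kcal/mol at ωB97M-V/def2-TZVP//B3LYP-D3(BJ)/def2-SVP in the gas phase, in electronic energy, between the minima at the two ends of the path.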